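What path does the step `FC(F)(F)[C:9]1=[C:8](c2ccccc2)[CH2:2][N:1]=[N:3][CH2:5]1>>FC(F)(F)[C:9]([C:8](c1ccccc1)=[CH2:2])=[CH2:5].[N:1]#[N:3]` follow, and how high is its barrier?

C2 and C5 are ring methylene carbons, and each is bonded to one ring nitrogen: C2 to N1, C5 to N3. C2 is next to C8, which bears the phenyl group. C5 is next to C9, which bears the trifluoromethyl group. A double bond joins C8 and C9, and another joins N1 and N3. The reactant is a six-membered ring. The step drawn here, read from left to right, is a retro-Diels-Alder loss of dinitrogen from a 3,6-dihydropyridazine to a diene. C2-N1 and C5-N3 break, and the four ring carbons remain as a chain beside free dinitrogen. In the products C2-C8 and C9-C5 are double bonds, C8-C9 is a single bond and N3-N1 is a triple bond.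

The forecaster reasoned that the step would be symmetry-allowed and should pass through a single transition state in one stage. It reasoned that the great stability of dinitrogen would make the step strongly exothermic. The transition state should then be early, with the ring only moderately stretched. The forecaster argued that C2 would gain help from the C8-C9 double bond and the phenyl group as C2-N1 stretched, but was probably mistaken about the phenyl group, which sits on the middle carbon of that allyl unit and can give C2 little resonance help. It mistakenly expected no comparable help at C5, since the trifluoromethyl group on C9 would offer none; in fact C5 is allylic to the same double bond, and its allyl unit has the phenyl group at the far end, where it can conjugate. On that premise, C2-N1 should change before C5-N3. The forecaster thought that the gain in forming dinitrogen would lower the barrier, but that the step should not be spontaneous at room temperature.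

Now to the calculation. Barriers are counted from the minimum at the reactant end of the path; unless something else is named they are given in electronic energy, in the gas phase, at B3LYP-D3(BJ)/def2-SVP. Bond orders are Wiberg bond orders in the IAO basis and charges are IAO charges.

The bonds to watch are C2-N1 and C5-N3: 4% into the stretch of the path in which the bonds change, the electronic energy at B3LYP-D3(BJ)/def2-SVP in the gas phase stands at 3.9 kcal/mol above the minimum at the reactant end of the path; C2-N1 is 1.59 Å long (bond order 0.87), C5-N3 is 1.60 Å long (0.87).

Where does the transition state lie? The transition state lies at 29% of the stretch of the path in which the bonds change. The blind forecast that the transition state would be early does not hold: judged by how far the bond changes have come, the transition state is central.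

How high is the climb to it? The calculation gives a 10.9 kcal/mol barrier in electronic energy above the minimum at the reactant end of the path at B3LYP-D3(BJ)/def2-SVP in the gas phase. The same climb comes out as a 13.3 kcal/mol barrier in electronic energy above the minimum at the reactant end of the path at ωB97M-V/def2-TZVP//B3LYP-D3(BJ)/def2-SVP in the gas phase. On the height, the blind forecast of 32.0 kcal/mol for the barrier in electronic energy above the minimum at the reactant end of the path at B3LYP-D3(BJ)/def2-SVP in the gas phase was 21.1 kcal/mol too high.

Do C2-N1 and C5-N3 change together or one after the other? The blind forecast that C2-N1 would change before C5-N3 along the path does not hold: along the path C2-N1 and C5-N3 change together. C2-N1 and C5-N3 are about equally far along at the transition state.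

How many stages does the path have? The blind forecast that the path would run in one stage holds: the path runs in one stage.

Then C2-N1 and C5-N3 again: 97% into the stretch of the path in which the bonds change, the electronic energy at B3LYP-D3(BJ)/def2-SVP in the gas phase stands at 18.5 kcal/mol below the minimum at the reactant end of the path; C2-N1 is 2.51 Å long (bond order 0.05), C5-N3 is 2.50 Å long (0.05). At 97% of that stretch the path is not yet at its end: the energy there lies 12.5 kcal/mol above the minimum at the product end of the path. The step has a -31.0 kcal/mol reaction energy in electronic energy between the minima at the two ends of the path at B3LYP-D3(BJ)/def2-SVP in the gas phase. With the geometries unchanged, a better level, ωB97M-V/def2-TZVP, gives this step a reaction energy of -36.6 kcal/mol.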